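Right, I read the drawings. The methyl member runs as `C[CH:5]=[N+:4]=[N-:7].Fc1ccc(C[C:8]#[CH:3])cc1>>C[C@H:5]1[N:4]=[N:7][CH:3]=[C:8]1Cc1ccc(F)cc1`, and the hydrogen member runs as `[CH2:5]=[N+:4]=[N-:7].Fc1ccc(C[C:8]#[CH:3])cc1>>Fc1ccc(C[C:8]2=[CH:3][N:7]=[N:4][CH2:5]2)cc1`. The partner with the triple bond is the same in both. C8 carries a methylene group that leads to the fluorine-bearing ring, and C3 carries a hydrogen. The other partner is a chain of three atoms: C5, N4 and N7. In the hydrogen member C5 carries two hydrogens. In the methyl member a methyl group stands on C5 in place of one of them. That is the one change.

Now I place it. C5-C8 forms and N7-C3 forms. C5-N4 drops to a single bond. C5, N4, N7, C3 and C8 end up in one ring, and I count five atoms in it. The methyl group stands directly on an atom that gains a bond.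

I have three questions. What does the methyl group do to the barrier? What happens at the bond on its own atom, and at the bond at the other end of the chain? Where does the step end?

I start with the barrier, and I fix the terms for it: unless something else is named, barriers are counted from the separated molecules and given in electronic energy, in the gas phase, at ωB97M-V/def2-TZVP//B3LYP-D3(BJ)/def2-SVP. In the calculation, from the hydrogen member to the methyl member the barrier in electronic energy above the separated molecules at ωB97M-V/def2-TZVP//B3LYP-D3(BJ)/def2-SVP in the gas phase goes down by 3.3 kcal/mol, from 16.7 kcal/mol to 13.4 kcal/mol.

Now I go to the two transition states. I need a scale for the bonds: bond orders are Wiberg bond orders in the IAO basis, at B3LYP-D3(BJ)/def2-SVP. As for the place on the path, the transition state is early in both members.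

The bond to look at now is C5-C8, on the atom with the group. Then comes N7-C3, at the other end of the chain. How far has each one come, and how evenly do the two change? I set the members side by side: the two members are about the same in the mean share of their change in bond order that the two forming bonds have made, the share of its change in bond order that C5-C8 has made, the share of its change in bond order that N7-C3 has made and the synchronicity, all at the transition state.

I move on to the products. Each member closes its ring, and C3 and C8 are drawn there with a double bond between them. Where does each step end? The reaction energy in electronic energy between the separate, relaxed molecules of the two sides at ωB97M-V/def2-TZVP//B3LYP-D3(BJ)/def2-SVP in the gas phase for the methyl member, -60.0 kcal/mol, is lower than that for the hydrogen member, -56.8 kcal/mol.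

One more look at the pair of barriers, this time at the level used for the geometries. Here the barrier in electronic energy above the separated molecules at B3LYP-D3(BJ)/def2-SVP in the gas phase for the methyl member, 9.9 kcal/mol, is lower than that for the hydrogen member, 13.1 kcal/mol.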